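`C/[CH:8]=[CH:1]\N.C#[C:4][C:7](C)=O`

An amino group sits on C1 and a methyl group on C8 of the carbon-carbon double bond of `C/[CH:8]=[CH:1]\N`, and each of these two alkene carbons carries one hydrogen. The double bond is drawn with the amino and methyl groups cis to each other. In the second molecule, `C#[C:4][C:7](C)=O`, C4 is the internal carbon of a terminal triple bond; its single bond runs to C7, the carbonyl carbon of a ketone, and C7 also bears a methyl group. The step as drawn is `C/[CH:8]=[CH:1]\N.C#[C:4][C:7](C)=O>>C#[C:4][C@@H:1](N)[C@@H:8](C)[C:7](C)=O`. By its class are meant the steps of two public data sets, computed anew, that share its pattern of bonds formed, broken and changed in order between the same elements.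

Two bonds form and one breaks in this step. C7-C4 breaks, which parts the acetyl group, built from C7, its oxygen and its methyl group, from the ethynyl group, built from C4 and the terminal alkyne carbon. C7-C8 forms and attaches the acetyl group to C8, the carbon that carries the methyl group of the alkene. C4-C1 forms and attaches the ethynyl group to C1, the carbon that carries the amino group. C1-C8 drops to a single bond. The triple bond and the carbonyl group are drawn the same on both sides of the reaction. At the saddle point the reacting atoms C1, C8, C7 and C4 form a ring of four atoms, closed by the bonds that change: C1-C8, C7-C8, C7-C4 and C4-C1. In the product, C1 and C8 are each joined to four different groups, and both are drawn with a defined configuration.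

Barriers from the separated molecules, in electronic energy, in the gas phase, on geometries optimised at B3LYP-D3(BJ)/def2-SVP. The barrier of this step: 48.7 kcal/mol at B3LYP/def2-SVP; 41.2 kcal/mol at B3LYP-D3(BJ)/def2-SVP; the move, -7.5 kcal/mol. Among the 189 steps of its class computed alike the median move is -7.1 kcal/mol; between -8.6 kcal/mol and -5.6 kcal/mol lie eight of ten: this step lies inside that span. Add the class's median to a barrier at B3LYP/def2-SVP: in eight of ten or more of these steps the sum lay within 1.5 kcal/mol of the barrier at B3LYP-D3(BJ)/def2-SVP; on a next step of the class allow for as much. This step's own sum, 41.6 kcal/mol, misses its barrier at B3LYP-D3(BJ)/def2-SVP by 0.4 kcal/mol: within the allowance; with nothing added the two barriers lie 7.5 kcal/mol apart; this step is itself among the 189 steps counted.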